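`O=[S@:8](c1ccc(Cl)cc1)[O:4][CH2:6][C:9]#[CH:5]`

The sulfur S8 bears a para-chlorophenyl ring, a doubly bonded oxygen and the ester oxygen O4, and it is a stereocentre as drawn; O4 is joined to the methylene carbon C6, C6 to the alkyne carbon C9, and C9 by a triple bond to the terminal carbon C5, which carries one hydrogen: `O=[S@:8](c1ccc(Cl)cc1)[O:4][CH2:6][C:9]#[CH:5]>>O=[S:8](c1ccc(Cl)cc1)([CH:5]=[C:9]=[CH2:6])=[O:4]`. As drawn, from left to right, this step is a [2,3] rearrangement of a propargyl sulfinate to an allenyl sulfone. The five reacting atoms are S8, O4, C6, C9 and C5, and at the saddle point they form a ring of five atoms. The new bond C5-S8 forms and C6-O4 breaks. O4-S8 rises to a double bond, and C9-C6 rises to a double bond, while C5-C9 is drawn double in the product. S8 now bears two doubly bonded oxygens, the chlorophenyl ring and C5, and it is a stereocentre no longer. C5 bears S8 and its hydrogen, C9 carries two double bonds, and C6 is a methylene end. Counted from the reactant at its lowest located minimum: electronic energies, gas phase, geometries from B3LYP-D3(BJ)/def2-SVP throughout. 30.7 kcal/mol at M06-2X/def2-TZVP, 28.2 kcal/mol at ωB97M-V/def2-TZVP: this step's barrier moves by -2.5 kcal/mol between the two. Among the 85 steps of its class computed alike the median move is -2.7 kcal/mol; between -3.8 kcal/mol and -1.9 kcal/mol lie eight of ten: this step lies inside that span. Add the class's median to a barrier at M06-2X/def2-TZVP: in eight of ten or more of these steps the sum lay within 1.1 kcal/mol of the barrier at ωB97M-V/def2-TZVP; on a next step of the class allow for as much. This step's own barriers, 30.7 kcal/mol at M06-2X/def2-TZVP and 28.2 kcal/mol at ωB97M-V/def2-TZVP, differ by 2.5 kcal/mol; with the median added the sum reads 28.0 kcal/mol and misses by 0.2 kcal/mol: within the allowance. This step belongs to the 85 steps counted.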